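The first reaction is `C/C=[C:1](O)\[C:3]([OH:12])=[CH:8]/N>>[H]/[O+:12]=[C-:3]/[CH:8](N)/[C:1](O)=C\C`. A sceptic takes no claim on trust, so begin with the labelled atoms themselves. C1 is an alkene carbon. It carries a hydroxyl group, a double bond to the carbon that bears the methyl group, and a single bond to C3. C3 is an alkene carbon as well: O12 stands on it, and its double bond runs to C8. O12 is the oxygen of a hydroxyl group, with its one hydrogen. C8 stands at the other end of the diene, with one hydrogen and an amino group on it. Read from end to end, the reactant `C/C=C(O)\C(O)=C/N` is an open chain of five carbons, with a methyl group at one end, an amino group at the other, and two hydroxyl groups on neighbouring carbons in the middle. It has no ring.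

What must change? Compare the two sides of the arrow atom by atom. C1-C8 forms. C3-C1 breaks. Both happen in the same step, which moves C1 from C3 across to C8. C3-C8 drops to a single bond, and C3-O12 rises to a double bond. The chain still counts five carbons, yet C3 and C8 have traded places in it. C8 is now an inner, saturated carbon bearing the amino group, its hydrogen, C1 and C3. C3 is now the end of the chain, bonded to C8 and O12 alone. That new end carries two formal charges in the drawing, minus on C3 and plus on O12, and O12 keeps its hydrogen. The product `[H]/[O+:12]=[C-:3]/[CH:8](N)/[C:1](O)=C\C` is neutral overall. The double bond toward the methyl group and the hydroxyl group on C1 come through the step unchanged. At the transition state C1, C3 and C8 form a ring of three atoms, and C3-O12 is the changing bond that lies outside it.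

The second reaction is `[C-:10]#[O+:4].C=C[C:6](=O)[N:5](C)O>>C=C[C:6](=O)[C:10](=[O:4])[N:5](C)O`. Its labelled atoms come from two molecules. C10 is the carbon of carbon monoxide, `[C-:10]#[O+:4]`, and O4 is its oxygen. The two are joined by a triple bond and drawn with minus on C10 and plus on O4. C6 is the carbonyl carbon of the amide `C=C[C:6](=O)[N:5](C)O`: it bears a vinyl group and a doubly bonded oxygen, and its third link runs to N5. N5 is the amide nitrogen, with a methyl group and a hydroxyl group on it besides C6.

Again, go through the arrow atom by atom. C6-C10 forms, N5-C10 forms and N5-C6 breaks, all in the same step: two bonds form and one breaks. C10 ends up between C6 and N5, and the direct link between those two is gone. C10-O4, a triple bond on the left of the arrow, is a double bond on the right, and both formal charges are gone from the drawing. What stands in the product `C=C[C:6](=O)[C:10](=[O:4])[N:5](C)O` that was absent at the start is a pair of directly bonded carbonyl groups, C6 and C10, with the vinyl group at one end and N5 at the other. The vinyl group and the methyl and hydroxyl groups on N5 pass through unchanged. At the transition state C6, C10 and N5 form a ring of three atoms, and C10-O4 is the changing bond outside it.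

Now hold the two arrows side by side and trust only what can be counted. Each drawing ends in one molecule. Each reaction breaks one bond between heavy atoms, and each has a ring of three atoms at its transition state, with one labelled oxygen outside that ring. In each, a carbon ends up with a new neighbour while a carbon-oxygen bond changes its order. The two part ways on plenty besides. The first reaction forms one bond, and the second forms two. The carbon-oxygen bond goes up in order in the first reaction and down in the second. Formal charges appear in the first product and are gone from the second. The first reaction has an amino group and two hydroxyl groups on an open diene, and the second brings a vinyl group, a carbonyl group and a nitrogen with a hydroxyl group on it.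

Count the molecules at the left of each arrow and check the atoms in play, and the answer is plain: two molecules go into the second reaction, one into the first reaction; in neither is a hydrogen among the atoms whose bonds form or break. The level is ωB97M-V/def2-TZVP on geometries from B3LYP-D3(BJ)/def2-SVP in the gas phase throughout; the first reaction's barriers are counted from the minimum at the reactant end of the path, the second's from the separated molecules. A frequency calculation at B3LYP-D3(BJ)/def2-SVP gives the zero-point and thermal terms; the temperature is 298.15 K. The first reaction's barrier in kcal/mol: electronic energy 56.7; with zero-point energy 55.1; enthalpy 54.8; free energy (harmonic, 1 atm) 55.6; free energy (low modes after Grimme, 1 M) 55.4. From electronic energy to free energy, the second reaction's barrier in kcal/mol reads 57.7 (electronic energy), 57.9 (zero-point energy added), 56.9 (enthalpy), 68.8 (free energy, harmonic, 1 atm), 66.7 (free energy, low modes after Grimme, 1 M).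

The diene starts alone, and the amide and carbon monoxide start apart. At 298.15 K a move of the standard state from 1 atm to 1 M takes 1.9 kcal/mol (RT ln 24.46) off a free-energy barrier where two molecules become one saddle point, as in the second reaction; where one species goes in, as in the first reaction, it changes nothing. What is left of the last step once the standard state is set aside, about -0.1 in the first reaction and about -0.2 kcal/mol in the second, is the low modes' treatment after Grimme.

Now set the rearrangement of the diene beside the insertion of carbon monoxide into the amide: in electronic energy the two barriers lie within 1.0 kcal/mol of each other; in free energy (low modes after Grimme, 1 M) the second reaction's is the higher by 11.3 kcal/mol. The diene keeps all its atoms in one molecule from end to end of its arrow, and carbon monoxide and the amide start apart and finish as one. Step by step, the first reaction's barrier less the second's changes by -1.8 with zero-point energy, by +0.7 on the way to enthalpy, by -11.1 on the way to free energy and by +1.9 kcal/mol in the last step: together -10.3 kcal/mol, from -1.0 kcal/mol in electronic energy to -11.3 kcal/mol in free energy (low modes after Grimme, 1 M). No step moves the gap as far as the step to free energy; the step to free energy and the last step pull against each other.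

Put the lone diene and the two separate partners side by side, and going from enthalpy to free energy (harmonic, 1 atm) moves the second reaction's barrier by +11.9 and the first reaction's by +0.8 kcal/mol: the second reaction's step is the higher by 11.1 kcal/mol. One molecule of the diene goes in, and it is still one structure at its saddle point. The first reaction's step from enthalpy to free energy (harmonic, 1 atm), +0.8 kcal/mol, by its parts: 0.0 from translation, +0.1 from rotation, +0.7 kcal/mol from vibrations. Two molecules go in on the other arrow, carbon monoxide and the amide, and they are one structure at their saddle point. Of the second reaction's step of +11.9 kcal/mol from enthalpy to free energy (harmonic, 1 atm), translation gives +10.5, rotation +3.0, the vibrations -1.6 kcal/mol. Across the two arrows, with one molecule on the left of the first and two on the left of the second, of the two steps from enthalpy to free energy, the motion of whole molecules (translation and rotation) gives +13.5 in the second reaction and +0.1 kcal/mol in the first reaction: in the second reaction the vibrations give back a part of what the lost motion costs. Our own pair has one reaction with a lone molecule going in and one with two: the step from enthalpy to free energy is the higher for the reaction from two molecules, as in 100 of 100 pairs of this kind. Two molecules that move and turn freely become one structure at the saddle point; motions of whole molecules become vibrations, entropy is lost, and at 298.15 K that loss raises the free-energy barrier. A sceptic's remaining check goes to each reaction on its own: the largest single step in size is the step from electronic energy to electronic energy with zero-point energy in the first reaction, -1.6 kcal/mol, and the step from enthalpy to free energy (harmonic, 1 atm) in the second, +11.9 kcal/mol.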